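`[H]/N=[CH:1]/[C:9](C)(C)[C:5](=O)O`

In the ring of four atoms at the saddle point, C1, H1, C5 and C9, the bonds of this step change: `[H]/N=[CH:1]/[C:9](C)(C)[C:5](=O)O>>C[C:9](C)=[C:1]=N.O=[CH:5]O`. A carbon-hydrogen bond forms, a carbon-carbon bond breaks, a carbon-hydrogen bond breaks and a carbon-carbon single bond becomes a double bond: this pattern the step shares with the other members of its class, steps that start from one molecule, all from two public data sets, all recomputed at one level. The class takes in which changing bonds share an atom and leaves out all else in a structure; in size the members go up to 10 non-hydrogen atoms.

The reactant is a single open-chain molecule, an imine and a carboxylic acid in one structure, and every atom in it is formally uncharged. C1 is the imine carbon: it bears H1, a double bond to a nitrogen that carries its own hydrogen, and a single bond to C9. C9 is a quaternary carbon with four carbon substituents: two methyl groups, C1 and C5. C5 is the carbon of the carboxylic acid group and bears a doubly bonded oxygen and a hydroxyl group. Three bonds separate H1 from C5 in the reactant, along the chain through C1 and C9. Of the four bonds that change, C1-H1 breaks, C9-C5 breaks, C5-H1 forms and C9-C1 rises to a double bond. One molecule gives two. The first product is formic acid, in which C5 now bears the former H1 where C9 stood. The second is a ketenimine, in which C1 bears no hydrogen and stands between two double bonds, one to C9 and one to nitrogen.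

The two barriers told here count from the minimum at the reactant end of the path; in this class one molecule passes through the saddle point; all at B3LYP-D3(BJ)/def2-SVP in the gas phase, the geometries and harmonic frequencies too. The energy that vibrations keep at absolute zero, the zero-point energy, differs between starting point and saddle point: that difference is added to the electronic barrier. -5.1 kcal/mol: that is the correction of this step, whose barrier is 86.7 kcal/mol in electronic energy and 81.6 kcal/mol with zero-point energy. In the 270 steps counted for this class the median correction is -3.7 kcal/mol, four in five from -5.7 kcal/mol to -2.9 kcal/mol; this step's correction lies inside that range. Taking 3.7 kcal/mol off the electronic barrier of each of these steps gave the one with zero-point energy to within 2.0 kcal/mol in at least four cases in five: the margin to keep. Tried on this step: 86.7 kcal/mol with 3.7 kcal/mol taken off comes to 83.0 kcal/mol; the calculation gives 81.6 kcal/mol: 1.4 kcal/mol off, inside the margin.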